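A: We begin at the reactant end, with `CCOC(=O)[C:4]1=[CH:2][CH:5]=[CH:6][C@@:1]1(C)[C:8](=O)OC`. The ring holds five carbons: C1, C4, C2, C5 and C6. C1 is the saturated ring carbon and carries a methyl group and a methyl ester group, whose carbonyl carbon is C8. C4 carries an ethyl ester group, and C2, C5 and C6 each carry one hydrogen. The ring double bonds lie between C4 and C2 and between C5 and C6.

B: Show me the whole step.

A: As drawn, the step is `CCOC(=O)[C:4]1=[CH:2][CH:5]=[CH:6][C@@:1]1(C)[C:8](=O)OC>>CCOC(=O)[C:4]1=[C:1](C)[C@H:6]([C:8](=O)OC)[CH:5]=[CH:2]1`. The step drawn here, read from left to right, is a [1,5]-sigmatropic shift of an acyl group around a cyclopentadiene ring.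

B: Name the bonds that change, one by one.

A: C8-C6 forms and C8-C1 breaks, so the methyl ester group moves from C1 to the adjacent ring carbon C6. C1-C4 rises to a double bond, and C5-C2 rises to a double bond. C6-C5 drops to a single bond, and C2-C4 drops to a single bond. The methyl group stays on C1, the ethyl ester group stays on C4, and C6 keeps its hydrogen. In the product the ring double bonds lie between C1 and C4 and between C5 and C2.

B: Fix the terms for the energies and the bonds.

A: From here on, energies are given in electronic energy at B3LYP-D3(BJ)/def2-SVP in the gas phase, unless something else is named, and a barrier is counted from the minimum at the reactant end of the path. Throughout, by bond order is meant the Wiberg bond order in the IAO basis, by charge the IAO charge.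

B: Take C8, the atom that changes partners. What do C8-C6 and C8-C1 look like at a point on the climb?

A: At 27% of the stretch of the path in which the bonds change the electronic energy at B3LYP-D3(BJ)/def2-SVP in the gas phase is 20.0 kcal/mol above the minimum at the reactant end of the path, with C8-C6 at 2.09 Å (bond order 0.15), C8-C1 at 1.74 Å (0.70).

B: Where does the transition state lie?

A: The transition state comes at 45% of the stretch of the path in which the bonds change. Looking at C8, judged by how far the bond changes have come, the transition state is central.

B: How high is that transition state?

A: The climb comes out as a 28.0 kcal/mol barrier in electronic energy above the minimum at the reactant end of the path at B3LYP-D3(BJ)/def2-SVP in the gas phase. Beside it stands a 29.9 kcal/mol barrier in electronic energy above the minimum at the reactant end of the path at ωB97M-V/def2-TZVP//B3LYP-D3(BJ)/def2-SVP in the gas phase.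

B: Stay with C8 and follow it toward C6.

A: Over the whole path, along the path the bonds change in one stage.

B: What do C8-C6 and C8-C1 show toward the close of the stretch?

A: At 98% of the stretch of the path in which the bonds change the electronic energy at B3LYP-D3(BJ)/def2-SVP in the gas phase is 7.6 kcal/mol above the minimum at the reactant end of the path, with C8-C6 at 1.56 Å (bond order 0.87), C8-C1 at 2.29 Å (0.05). At 98% of that stretch the path is not yet at its end: the energy there lies 8.8 kcal/mol above the minimum at the product end of the path. The calculation gives a -1.2 kcal/mol reaction energy in electronic energy between the minima at the two ends of the path at B3LYP-D3(BJ)/def2-SVP in the gas phase.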